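`O=[C:8]=[CH2:3].FC=[C:4]=[O:2]`

The methylene end C3 stands next to C8 in the parent ketene `O=[C:8]=[CH2:3]`. In the fluorinated ketene `FC=[C:4]=[O:2]`, C4 is double-bonded to O2, and the neighbour of C4 on its other side is a carbon bearing one fluorine and one hydrogen. The product side is `O=[C:8]1[CH2:3]/[C:4](=C/F)[O:2]1`. The step drawn here, read from left to right, is a [2+2] cycloaddition of two ketenes to a 4-alkylidene beta-lactone (the diketene type). Two bonds form: C3-C4 links the methylene carbon of the parent ketene to the central carbon of the fluorinated one, and C8-O2 links the central carbon of the parent ketene to the oxygen of the fluorinated one. C3-C8 drops to a single bond, and C4-O2 drops to a single bond. The ring drawn in the product has four atoms, with C3 as its methylene. Outside that ring, C8 carries a carbonyl oxygen and C4 a double bond to the carbon bearing fluorine. By reaction energy is meant the difference between the separate, relaxed molecules of the two sides; all energies are electronic energies in the gas phase; one set of geometries, optimised at B3LYP-D3(BJ)/def2-SVP, serves both levels. For this step the calculation gives a reaction energy of -38.1 kcal/mol at B3LYP-D3(BJ)/def2-SVP and of -32.3 kcal/mol at B3LYP-D3(BJ)/def2-TZVP; the shift is +5.8 kcal/mol. In this class, with 134 steps counted, shifts run from +5.9 kcal/mol to +7.2 kcal/mol in eight cases of ten, with a median of +6.4 kcal/mol; this step, not one of those counted, lies under that span. Given a further step of the class, the reaction energy at B3LYP-D3(BJ)/def2-TZVP is estimated as the one at B3LYP-D3(BJ)/def2-SVP plus 6.4 kcal/mol; the margin is 0.8 kcal/mol, that span's farthest reach from its median; it is the shift's spread that the margin measures: how near either level comes to the true value is another matter. Applied to this step, the rule turns -38.1 kcal/mol into -31.7 kcal/mol (plus 6.4 kcal/mol); the value computed at B3LYP-D3(BJ)/def2-TZVP is -32.3 kcal/mol, 0.6 kcal/mol away, inside the margin; since the margin is the span's longer side, a step beyond the end nearer the median can still lie inside it. With the geometries unchanged, a better level, ωB97M-V/def2-TZVP, gives this step a reaction energy of -38.1 kcal/mol.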